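The question: for the step `F/[CH:4]=[CH:2]/[CH:3]=[CH2:7].CC[C:1](C=O)=[CH2:5]>>CC[C@:1]1(C=O)[C@H:4](F)[CH:2]=[CH:3][CH2:7][CH2:5]1`, how high is the barrier, and how far does that number differ from one level of theory to another on one set of geometries?

Two bonds have to be made, C7-C5 and C4-C1. Read off the drawing, C7-C3, C2-C4 and C5-C1 each drop to a single bond, and C3-C2 rises to a double bond. C4 carries the fluorine, C1 carries the formyl group and the ethyl group, and C5 and C7 are the two methylene ends. C1, C4, C2, C3, C7 and C5 make up the six-membered ring of the product, with the fluorine and the formyl group on the neighbouring ring atoms C4 and C1. The step drawn here, read from left to right, is a Diels-Alder reaction.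

The saddle point and the minima on both sides were optimised at B3LYP-D3(BJ)/def2-SVP, and every other level here is a single point on those geometries. At that saddle point the reacting atoms form a ring of six atoms, and its shape is exo, with the formyl group s-cis to the reacting C5-C1 double bond. Three questions are open. What does each other level do to the barrier? How high is the barrier at each level? What reaction energy does each level give?

Unless something else is named, an energy here is an electronic energy at B3LYP-D3(BJ)/def2-SVP in the gas phase and a barrier is counted from the separated molecules. Begin with the basis set: B3LYP-D3(BJ)/6-31G(d) keeps the functional of the geometry's level and exchanges the basis set. In electronic energy in the gas phase, the change from B3LYP-D3(BJ)/def2-SVP to B3LYP-D3(BJ)/6-31G(d)//B3LYP-D3(BJ)/def2-SVP moves the barrier, counted from the separated molecules, by 1.0 kcal/mol: the two values count as about the same. Next stands M06-2X/6-31G(d), which differs from the geometry's level in functional and in basis set. In electronic energy in the gas phase, the change from B3LYP-D3(BJ)/def2-SVP to M06-2X/6-31G(d)//B3LYP-D3(BJ)/def2-SVP raises the barrier, counted from the separated molecules, by 2.6 kcal/mol. The third single point, ωB97X-D/def2-SVP, keeps the basis set of the geometry's level and differs in functional. In electronic energy in the gas phase, the change from B3LYP-D3(BJ)/def2-SVP to ωB97X-D/def2-SVP//B3LYP-D3(BJ)/def2-SVP raises the barrier, counted from the separated molecules, by 4.0 kcal/mol.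

Now the barriers themselves, in the same order. The starting value for the saddle point is an 11.1 kcal/mol barrier above the separated molecules, in electronic energy at B3LYP-D3(BJ)/def2-SVP in the gas phase. With the basis set exchanged, the saddle point has a 10.1 kcal/mol barrier above the separated molecules, in electronic energy at B3LYP-D3(BJ)/6-31G(d)//B3LYP-D3(BJ)/def2-SVP in the gas phase. The next single point gives a 13.7 kcal/mol barrier above the separated molecules, in electronic energy at M06-2X/6-31G(d)//B3LYP-D3(BJ)/def2-SVP in the gas phase. The third single point gives a 15.1 kcal/mol barrier above the separated molecules, in electronic energy at ωB97X-D/def2-SVP//B3LYP-D3(BJ)/def2-SVP in the gas phase.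

The remaining question concerns the other end of the path, the ring product set against the two starting molecules. The step has a reaction energy that comes to -42.0 kcal/mol between the separate, relaxed molecules of the two sides, in electronic energy at B3LYP-D3(BJ)/def2-SVP in the gas phase. With the basis set exchanged, the step has a reaction energy that comes to -41.9 kcal/mol between the separate, relaxed molecules of the two sides, in electronic energy at B3LYP-D3(BJ)/6-31G(d)//B3LYP-D3(BJ)/def2-SVP in the gas phase. The next single point gives a reaction energy that comes to -48.6 kcal/mol between the separate, relaxed molecules of the two sides, in electronic energy at M06-2X/6-31G(d)//B3LYP-D3(BJ)/def2-SVP in the gas phase. The third single point gives a reaction energy that comes to -49.7 kcal/mol between the separate, relaxed molecules of the two sides, in electronic energy at ωB97X-D/def2-SVP//B3LYP-D3(BJ)/def2-SVP in the gas phase.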